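Which bonds have to change in `CCOC(=O)[C@@:7]1(C(F)(F)F)[CH2:5][C:8](=O)[O:1]1>>CCOC(=O)[C:7](C(F)(F)F)=[CH2:5].O=[C:8]=[O:1]`, and how high is the barrier to that change?

Two bonds have to break, C5-C8 and C7-O1, and no bond forms between atoms that stood apart. To see what that does, walk round the reactant atom by atom. C7 carries the ethyl ester group and the trifluoromethyl group, and it is joined in the ring to C5 and to O1. C5 is the ring's methylene carbon, joined to C7 and to C8. C8 is a carbonyl carbon, with one oxygen outside the ring and O1 inside it. O1 links C8 back to C7, so a ring of four atoms closes.

Every one of those four ring bonds has a part in the reaction. The two that break share no atom: they stand opposite each other, so the ring comes apart into two pieces. One piece holds C5 and C7, and C5-C7 rises to a double bond. The other piece holds C8 and O1, and O1-C8 rises to a double bond. C8 and its two oxygens make carbon dioxide, `O=C=O`. The ester group and the trifluoromethyl group stay on C7, and the new alkene is `[CH2:5]=[C:7](C(=O)OCC)C(F)(F)F`, with a methylene end at C5. C7 has four different groups on it in the reactant and three neighbours in the product, so the stereocentre is gone. One molecule has become two.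

How high, then, is the saddle point between them?

Each number in a solvent rests on single points at the gas-phase geometries, in electronic energy at B3LYP-D3(BJ)/def2-SVP, and is set against the gas phase; the barrier is counted from the minimum at the reactant end of the path; up to 0.5 kcal/mol counts as about the same. The calculation gives the cleavage of this ring a barrier of 41.2 kcal/mol in the gas phase. C5 carries two hydrogens on both sides of the reaction. The conductor-like model lowers the barrier by 0.1 kcal/mol in acetonitrile and leaves it unchanged to the tenth of a kcal/mol in toluene: both count as about the same as in the gas phase. SMD lowers the barrier by 0.1 kcal/mol in acetonitrile and lowers it by 0.1 kcal/mol in toluene: both count as about the same as in the gas phase. For each solvent the two continuum models, the conductor-like one and SMD, give barriers within 0.5 kcal/mol of each other. Charges are IAO charges. The labelled atoms are the four ring atoms as drawn, C7, C5, C8 and O1, and at them C5-C8 and C7-O1 break, and C5-C7 and O1-C8 each rise to a double bond. Signs aside, the labelled atoms bear 0.23 e more charge at the transition state than at the reactant end of the path. Of every 100 steps computed alike whose labelled atoms bear over 0.10 e more charge, signs aside, at the transition state, acetonitrile in the conductor-like model lowers the barrier in 64, leaves it about the same in 20 and raises it in 16: this step is one of the 20 with about the same barrier; in SMD acetonitrile leaves this step's barrier about the same.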